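`[Rh+2:5]<-1<-2<-3<-4(<-[cH]5[cH]4[cH]1[cH]3[cH-]52)([O:2]C(=[O:6])C(C)(C)C)<-[n:4]1c(O)c(F)cnc1-c1[cH:1]c(n(n1)Cc1ccccc1F)C1CC1`

We begin at the metal, where the pyrimidine nitrogen N4 sits beside Rh5. That pyrimidine carries a hydroxyl on the carbon at one flank of N4, a fluorine on the next carbon, and a pyrazole at the other flank of N4. The pyrazole in turn holds C1 with its hydrogen H1, a cyclopropyl on the next ring carbon, and a fluorobenzyl on the neighbouring nitrogen. Here is the step we have on the board: `[Rh+2:5]<-1<-2<-3<-4(<-[cH]5[cH]4[cH]1[cH]3[cH-]52)([O:2]C(=[O:6])C(C)(C)C)<-[n:4]1c(O)c(F)cnc1-c1[cH:1]c(n(n1)Cc1ccccc1F)C1CC1>>[Rh+2:5]<-1<-2<-3<-45(<-[cH-]6[cH]1[cH]2[cH]4[cH]63)(<-[O:2]=C(C(C)(C)C)[OH:6])<-[n:4]1c(ncc(F)c1O)-c1[c:1]5c(C2CC2)n(n1)Cc1ccccc1F`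

Arrows in the drawing mark atoms through which ligands lend electrons to the metal, and neighbouring carbons with arrows are held side-on as one unit. In the starting complex Rh5 carries cyclopentadienyl and pivalate. At the start C1 touches Rh5, though no bond is drawn. The whole carries a single positive charge, with no counterion. The pivalate puts O2 on Rh5 and carries O6 and a tert-butyl group on the carbon attached to O2. The step is a carbon-hydrogen cleavage at rhodium in which a bound carboxylate takes the hydrogen. By the drawing, Rh5-C1 and H1-O6 form, and C1-H1 breaks. Both geometries and energies were produced by OrbMol v2, a neural network potential.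

The forecaster saw the drawing, the kind of step and a note on the starting form, and no number. It read the start as a pre-organised, side-on complex in which much of the cost of opening a site and bringing the carbon in had already been paid, and it looked for a modest barrier. It took O6 for a strongly basic oxygen, pushed by the electron-donating alkyl group, and C1 for the electron-rich carbon of the pyrazole, a good donor to the cationic metal, and it pictured an early-to-middle, electrophilic transfer of H1 through a cyclic arrangement. It weighed the cyclopropyl as a little steric strain offset by donation, the bare ring as the source of a more electrophilic, uncrowded metal, and the hydroxyl beside N4 as a possible hydrogen-bond partner for the pivalate that added a little to the barrier. For the product it saw a metal-containing ring with a strong Rh5-C1 bond and pivalic acid held through O2, a weaker donor than carboxylate, and it judged the step about thermoneutral, slightly uphill. At the saddle point it pictured Rh5-C1 nearly formed and C1-H1 moderately stretched.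

Now we turn to the calculation. OrbMol v2 imitates ωB97M-V/def2-TZVPD, and a small network taught at that level on similar steps corrected its electronic energies. The barrier starts from the form with a free carboxylate arm, not from the chelate. Counting starts at the first minimum, in gas-phase electronic energy. The calculation returns an 8.6 kcal/mol barrier. A single starting conformer stands behind the barrier. The guess of 11.0 kcal/mol for the barrier lay 2.4 kcal/mol too high. Zero-point energy is missing from the electronic energies, and a hydrogen moves in this step. At the end of the step we read a ring through Rh5, C1 and N4, and pivalic acid keeps O2 on Rh5. The step ends 4.9 kcal/mol below its start. The forecast of 1.5 kcal/mol for end minus start turned out 6.4 kcal/mol too high.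

How far has the hydrogen travelled at the top? In the reactant form C1-H1 is 1.08 Å, at the saddle point 1.32 Å. On C1-H1 at the transition state the forecaster gave 1.34 Å, which is 0.02 Å too long. H1-O6 is 1.30 Å at the saddle point and 0.99 Å in the product form. The angle C1-H1-O6 measures 176° in the transition structure. And where does the metal stand with the carbon? At the saddle point Rh5-C1 stands at 2.13 Å; it is 2.34 Å in the reactant form and 2.02 Å in the product form. The guess for Rh5-C1 at the saddle, 2.21 Å, lay 0.08 Å too long. Rh5-O2 runs from 2.03 Å through 2.08 Å at the saddle to 2.14 Å. The angle N4-Rh5-C1 is 78° in the transition structure and 78° in the product form. The angle O2-Rh5-C1 is 95° in the transition state.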